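How far along its path does the saddle point of `Clc1cccc(/[CH:3]=[CH:5]/[CH2:9][B:6]2OCCO2)c1>>Clc1cccc([C@@H:3]([CH:5]=[CH2:9])[B:6]2OCCO2)c1` lie, and where does that stand among steps of its own kind?

Let us start with the bonds that have to be made and broken. B6-C3 forms and B6-C9 breaks. C9-C5 rises to a double bond, and C5-C3 drops to a single bond. All four changes belong to the same step.

As drawn, from left to right, this step is a 1,3-borotropic shift of an allylboron compound.

Now take the two structures in turn and read them as drawn. The reactant is a neutral molecule built on a chain of three carbons, C3, C5 and C9, with its double bond between C3 and C5. C3 carries one hydrogen and an aryl group, a phenyl ring with a chlorine meta to the point of attachment. C5, the middle carbon of the chain, carries one hydrogen and no other group. C9 is a methylene carbon with two hydrogens, and its remaining bond goes to the boron atom B6.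

B6 brings its own substituents with it. Both of its other bonds go to oxygen, and those two oxygens belong to a dioxaborolane. The dioxaborolane is a five-membered ring of boron, two oxygens and two carbons, and it stands unchanged on both sides of the arrow.

Follow B6 along the chain. It starts on C9 and ends on C3, the carbon at the other end of the chain, with C5 lying between the two. The chain keeps its hydrogens: C3 and C5 still hold one each and C9 still holds two. Reactant and product are therefore isomers.

The product looks different at both ends of the chain. C9 is now a terminal methylene, joined to C5 by the double bond, and together they make up a vinyl group. C3 now carries four different groups: a hydrogen, the chlorine-bearing aryl ring, B6 with its ring, and that vinyl group through C5. C3 is therefore a stereocentre in the product, and the product is drawn with one configuration at it.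

A bond's progress is the share made of its change in Wiberg bond order from end to end of the path; the energies, electronic, in the gas phase, at B3LYP-D3(BJ)/def2-SVP, count from the minimum at the reactant end of the path. The barrier comes to 41.9 kcal/mol, the reaction energy to +5.9 kcal/mol. The saddle point in numbers: B6-C3 1.83 Å (bond order 0.49) and B6-C9 1.92 Å (bond order 0.44). There the two forming and breaking bonds have come 54% of their way on the mean; in its class, 52 steps computed alike, the median is 54% and eight of ten lie between 51% and 58%: this step lies inside that span. Halved at the median of their reaction energies, +5.4 kcal/mol, these steps show a median of 53% at the saddle points of the less uphill half and of 54% in the other half: within a point of each other: in this class the two halves do not part; this step is of the more uphill half. Three classes computed alike, in the order of their median reaction energies, each with that median and with the median of how far the bonds have come at its saddle points: a 1,3-dipolar cycloaddition of a nitrile oxide to an alkyne, 120 steps: -76.2 kcal/mol, 18%; a 1,3-dipolar cycloaddition of a nitrone to an alkene, 397 steps: -20.2 kcal/mol, 39%; this step's class, 52 steps: +5.4 kcal/mol, 54%. In this step's class the bonds have come within 4 points of the class's median in eight of ten or more of the steps: so much to allow for on a next step of the class.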